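What can be read from the drawing alone? The azide `N#CC[N:6]=[N+:1]=[N-:4]` carries a cyanomethyl group on N6, and N4 is its free end. The alkyne `[CH:7]#[C:2][Si](C)(C)C` bears a trimethylsilyl group on C2 and a hydrogen on C7. N6-C7 forms and N4-C2 forms, giving the triazole `C[Si](C)(C)c1cn(CC#N)nn1`.

How high would one put the climb with nothing but these drawings? The forecaster reasoned that the cyanomethyl group pulls electrons and should make the azide somewhat readier to react than a plain alkyl azide. It thought that the silyl group donates only mildly, so the alkyne would be a poorly activated partner. The forecaster judged the pairing of N4 with C2 reasonable electronically, but it expected the silyl group's size next to that new bond to push the barrier a little up from an ordinary thermal value. For the reaction energy the forecaster argued that trading a triple bond and an azide for a triazole ring should release a great deal of energy, and that the two substituents would change this hardly at all.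

Before any number, what convention applies? Here the level is ωB97M-V/def2-TZVP//B3LYP-D3(BJ)/def2-SVP in the gas phase and the energies are given in electronic energy, unless something else is named; a barrier is counted from the separated molecules. The saddle point then stands at a barrier in electronic energy above the separated molecules at ωB97M-V/def2-TZVP//B3LYP-D3(BJ)/def2-SVP in the gas phase that comes to 16.9 kcal/mol. On the climb, the blind forecast of 26.0 kcal/mol for the barrier in electronic energy above the separated molecules at ωB97M-V/def2-TZVP//B3LYP-D3(BJ)/def2-SVP in the gas phase was 9.1 kcal/mol too high. The product side closes with a -67.1 kcal/mol reaction energy in electronic energy between the separate, relaxed molecules of the two sides at ωB97M-V/def2-TZVP//B3LYP-D3(BJ)/def2-SVP in the gas phase. The blind forecast of -62.0 kcal/mol for the reaction energy in electronic energy between the separate, relaxed molecules of the two sides at ωB97M-V/def2-TZVP//B3LYP-D3(BJ)/def2-SVP in the gas phase was 5.1 kcal/mol too high.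

Which kind of energy is meant? As to zero-point energy, going from electronic energy to electronic energy with zero-point energy at B3LYP-D3(BJ)/def2-SVP in the gas phase moves the barrier, counted from the separated molecules, by 0.7 kcal/mol, which counts as about the same. With thermal terms, going from electronic energy to enthalpy at B3LYP-D3(BJ)/def2-SVP in the gas phase moves the barrier, counted from the separated molecules, by 0.4 kcal/mol, which counts as about the same. The free-energy count yields a barrier in free energy (harmonic, 1 atm) above the separated molecules at ωB97M-V/def2-TZVP//B3LYP-D3(BJ)/def2-SVP in the gas phase that comes to 28.7 kcal/mol. What do the low modes do? Treated after Grimme, they lead to a barrier in free energy (low modes after Grimme, 1 atm) above the separated molecules at ωB97M-V/def2-TZVP//B3LYP-D3(BJ)/def2-SVP in the gas phase that comes to 30.1 kcal/mol. The standard state of a free energy fixes the concentration or pressure at which every species is taken, a molar one being the usual choice for dissolved species. With that choice the calculation has a barrier in free energy (low modes after Grimme, 1 M) above the separated molecules at ωB97M-V/def2-TZVP//B3LYP-D3(BJ)/def2-SVP in the gas phase that comes to 28.2 kcal/mol.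

From where is the count taken? The two partners can form a complex, and from it the calculation finds a barrier in electronic energy above the complex of the two partners at ωB97M-V/def2-TZVP//B3LYP-D3(BJ)/def2-SVP in the gas phase that comes to 21.0 kcal/mol.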